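`[H]/[N:7]=[N:9]/C[CH:1](C(C)C)[OH:5]`

One group is swapped between these two reactions: C1 carries an isopropyl group in `[H]/[N:7]=[N:9]/C[CH:1]([OH:5])C(C)C` and an amino group in `[H]/[N:7]=[N:9]/C[CH:1](N)[OH:5]`. Everything else is the same skeleton. C1 is itself a reacting atom: it holds H1 and the hydroxyl oxygen O5 in the reactant, and it is the carbonyl carbon in the product. The varied group sits directly on an atom that gives up a bond.

Written out for the isopropyl member: `[H]/[N:7]=[N:9]/C[CH:1](C(C)C)[OH:5]>>CC(C)[C:1](C[NH:9][NH2:7])=[O:5]`. Between reactant and product C1-H1 breaks and O5-H5 breaks, while N9-H1 forms and N7-H5 forms. C1-O5 rises to a double bond and N9-N7 drops to a single bond. The reacting atoms form a ring of six atoms at the transition state in both members.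

Questions to keep open. What does the swap on C1 do to the barrier? Which of the four bonds to hydrogen differ between the two saddle points? Where does each step come out in energy?

Conventions for the energies: the level is B3LYP-D3/TZVP in the gas phase and the energies are given in electronic energy, unless something else is named; a barrier is counted from the reactant as the data set optimised it on its own. The energies are the RGD1 data set's own, at B3LYP-D3/TZVP; the set assigned each saddle point to its reaction with a trained classifier and reports no path followed from any of them at a DFT level; bond orders and charges are ours, at B3LYP-D3(BJ)/def2-SVP on the data set's geometries. On the barrier itself, from the amino member to the isopropyl member the barrier in electronic energy at B3LYP-D3/TZVP in the gas phase (above the reactant as the data set optimised it on its own) goes down by 1.5 kcal/mol, from 52.5 kcal/mol to 51.0 kcal/mol.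

Now the two saddle points, bond by bond. For anything on bond progress, bond orders are Wiberg bond orders in the IAO basis, at B3LYP-D3(BJ)/def2-SVP on the data set's geometries. The group stands on C1. The bond to ask about next is C1-H1, with its partner N9-H1. Several quantities can be dealt with at once: the two members are about the same in the N7-H5 distance, the C1-H1 distance, the share of its change in bond order that N9-H1 has made and the share of its change in bond order that C1-H1 has made, all at the transition state. The length of the new bond to N9 is another matter: N9-H1 at the transition state of the isopropyl member, 1.58 Å, is shorter than that bond at the transition state of the amino member, 1.69 Å.

Next the proton H5 between O5 and N7. In the isopropyl member O5-H5 has made 85% of its change in bond order at the transition state of the isopropyl member, and N7-H5 has made 83% of its change in bond order. In the amino member O5-H5 has made 80% of its change in bond order at the transition state of the amino member, and N7-H5 has made 78% of its change in bond order.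

Inside each member, how do the two hydrogen transfers compare? For isopropyl, O5-H5 is further along than C1-H1 at the transition state of the isopropyl member, and N7-H5 is further along than N9-H1 at the transition state of the isopropyl member. For amino, at the transition state of the amino member, C1-H1 is less advanced than O5-H5, and N7-H5 is further along than N9-H1 at the transition state of the amino member.

On the energy of the step as a whole, the reaction energy in electronic energy at B3LYP-D3/TZVP in the gas phase (between the molecules of the two sides, each as the data set optimised it on its own) for the amino member, -26.8 kcal/mol, is lower than that for the isopropyl member, -7.2 kcal/mol.

That leaves the O5-H5 length, member against member: O5-H5 at the transition state of the isopropyl member, 1.73 Å, is longer than that bond at the transition state of the amino member, 1.63 Å. Does the O5-H5 distance at the transition state go along with the barrier in this pair? In this pair the lower barrier in electronic energy at B3LYP-D3/TZVP in the gas phase goes with the longer O5-H5 distance at the transition state.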